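The methyl member: `C[C@@:6]12[CH:4]=[CH:5][C@@H:2]([C:10](=O)[O:1]1)[CH:3]=[C:8]2C(F)(F)F>>C[c:6]1[cH:4][cH:5][cH:2][cH:3][c:8]1C(F)(F)F.O=[C:10]=[O:1]`

The trifluoromethyl member: `O=[C:10]1[C@H:2]2[CH:5]=[CH:4][C@@:6](C(F)(F)F)([O:1]1)[C:8](C(F)(F)F)=[CH:3]2>>O=[C:10]=[O:1].FC(F)(F)[c:6]1[cH:4][cH:5][cH:2][cH:3][c:8]1C(F)(F)F`

The two reactions shown share their class: either one, taken from left to right as drawn, is a retro-Diels-Alder loss of carbon dioxide from the bicyclic adduct of a 2-pyrone and an alkyne.

Same in both: the skeleton on the left and the split on the right. The left-hand side is one molecule, a six-membered carbon ring of C2, C3, C8, C6, C4 and C5 with double bonds C3-C8 and C5-C4, bridged between C2 and C6 by a C10-O1 link. C10 also carries a carbonyl oxygen, and C8 carries a trifluoromethyl group. The right-hand side is two molecules: carbon dioxide, made of C10, O1 and the carbonyl oxygen, and a benzene ring made of the six ring carbons.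

Bond ledger, for both reactions at once. Gone are C2-C10 and C6-O1, the two bonds that tied the bridge to the ring. No bond joins atoms that were apart on the left. O1-C10 rises to a double bond. C2-C5, C2-C3, C4-C6 and C6-C8 gain double-bond character, C5-C4 and C3-C8 lose theirs, and all six are ring bonds of the benzene ring on the right.

The one change between the members is the group on C6: methyl in the methyl member, trifluoromethyl in the trifluoromethyl member. On the left it sits directly on an atom whose bonds change, the bridgehead C6 that holds O1. On the right it is still on C6, now a ring carbon with O1 gone, next to C8 and its trifluoromethyl group. C2 lies across the ring from it.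

Two reaction energies within 1.0 kcal/mol of each other are too close to call; otherwise the more negative one is named as the lower; the same structures, those optimised at B3LYP-D3(BJ)/def2-SVP, are used at both levels; the reaction energies compared are electronic ones, for the gas phase; right-hand side less left-hand side, taken between the separate, relaxed molecules of the two sides: that is either member's reaction energy.

At B3LYP-D3(BJ)/def2-SVP, -46.7 kcal/mol is computed as the reaction energy of the methyl member, -49.9 kcal/mol as that of the trifluoromethyl member; the trifluoromethyl member's reaction energy is the lower of the two, by 3.2 kcal/mol.

For the reaction energy at ωB97M-V/def2-TZVP the calculation returns -42.3 kcal/mol for the methyl member and -45.7 kcal/mol for the trifluoromethyl member; the difference comes to 3.4 kcal/mol, and the lower value belongs to the trifluoromethyl member.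

On paper, the trifluoromethyl member's reaction forwards and the methyl member's backwards add up to an exchange, whose energy is the trifluoromethyl member's reaction energy less the methyl member's.

The shifts from B3LYP-D3(BJ)/def2-SVP to ωB97M-V/def2-TZVP are +4.4 kcal/mol (the methyl member) and +4.2 kcal/mol (the trifluoromethyl member); the difference between the two changes by 0.2 kcal/mol, from -3.2 kcal/mol to -3.4 kcal/mol.

Within the class (326 counted pairs from 245 reactions), this change of level shifts a reaction energy by 3.7 kcal/mol and the difference within a pair by 0.3 kcal/mol, median sizes; in eight pairs out of ten the difference changes by at most 0.6 kcal/mol; 247 pairs can be ranked at B3LYP-D3(BJ)/def2-SVP, and at ωB97M-V/def2-TZVP the ranking is unchanged in 227, reversed in none and lost, as too close, in 20; this pair was itself counted.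

If a further pair from the class is to be judged, take the difference at ωB97M-V/def2-TZVP to be its value at B3LYP-D3(BJ)/def2-SVP: within 0.6 kcal/mol of that value eight times out of ten; the ranking is kept in 227 of 247 ranked pairs; single reaction energies are shifted at least twice as much, 3.7 kcal/mol against 0.3 kcal/mol in the median; agreement between the two settings is counted; the accuracy of either level is a separate matter.

This pair's own difference changes by 0.2 kcal/mol between the two settings, within the rule's 0.6 kcal/mol; and the trifluoromethyl member keeps the lower reaction energy from B3LYP-D3(BJ)/def2-SVP to ωB97M-V/def2-TZVP.

How often such an estimate holds was counted on some computed cases of the class; for further cases it may hold less often.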